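`CO[C:5](=[CH2:4])/[CH:3]=[CH:7]/COC/[CH:2]=[CH:1]/C(F)(F)F`

Let us read the chain on the board from one end. C5 carries a methoxy group and is doubly bonded to a methylene end, C4. C5 also joins C3, and C3 is doubly bonded to C7. From C7 a tether of methylene, oxygen and methylene runs to C2, which is doubly bonded to C1, and C1 carries the trifluoromethyl group.

The reaction as drawn runs `CO[C:5](=[CH2:4])/[CH:3]=[CH:7]/COC/[CH:2]=[CH:1]/C(F)(F)F>>CO[C:5]1=[CH:3][C@H:7]2COC[C@@H:2]2[C@@H:1](C(F)(F)F)[CH2:4]1`. As drawn, from left to right, this step is an intramolecular Diels-Alder reaction.

We can read the bond changes straight off the drawing. Two bonds form, C4-C1 and C7-C2. C5-C3 rises to a double bond, while C4-C5, C3-C7 and C1-C2 each drop to a single bond. The drawn product has a six-membered carbon ring fused to a five-membered ring that holds the oxygen, and the methoxy group now stands on a ring double bond.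

We have a saddle point for this step, with the minima on both sides, all optimised at B3LYP-D3(BJ)/def2-SVP in the gas phase. The ring fusion at the saddle point is trans. The other levels are single points on those same geometries. How high is the barrier at each level? How far apart do the levels put it?

One convention before the numbers: what follows is electronic energy at B3LYP-D3(BJ)/def2-SVP in the gas phase wherever nothing else is named, with each barrier counted from the reactant at its lowest located minimum.

We change one thing at a time, and the basis set comes up for change ahead of the functional. Set against B3LYP-D3(BJ)/def2-SVP, B3LYP-D3(BJ)/6-31G(d)//B3LYP-D3(BJ)/def2-SVP lowers the barrier, counted from the reactant at its lowest located minimum, by 1.2 kcal/mol, both in electronic energy in the gas phase. Now we keep the basis set of the geometry's own level and swap the functional. Set against B3LYP-D3(BJ)/def2-SVP, ωB97X-D/def2-SVP//B3LYP-D3(BJ)/def2-SVP raises the barrier, counted from the reactant at its lowest located minimum, by 3.8 kcal/mol, both in electronic energy in the gas phase.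

What, then, are the barriers themselves? On the geometries optimised at B3LYP-D3(BJ)/def2-SVP, the saddle point's and those of the minima on both sides, the barrier in electronic energy above the reactant at its lowest located minimum in the gas phase comes to 22.7 kcal/mol at B3LYP-D3(BJ)/def2-SVP, 21.5 kcal/mol at B3LYP-D3(BJ)/6-31G(d) and 26.5 kcal/mol at ωB97X-D/def2-SVP.

That leaves the whole step, from the relaxed open chain to the relaxed two-ring product. What energy does each level assign to it?

For this step the calculation has a reaction energy in electronic energy between the separate, relaxed molecules of the two sides at B3LYP-D3(BJ)/def2-SVP in the gas phase that comes to -35.4 kcal/mol. Next comes a reaction energy in electronic energy between the separate, relaxed molecules of the two sides at B3LYP-D3(BJ)/6-31G(d)//B3LYP-D3(BJ)/def2-SVP in the gas phase that comes to -36.1 kcal/mol. Then comes a reaction energy in electronic energy between the separate, relaxed molecules of the two sides at ωB97X-D/def2-SVP//B3LYP-D3(BJ)/def2-SVP in the gas phase that comes to -43.9 kcal/mol. Outside that comparison, ωB97M-V/def2-TZVP, which benchmarks usually find more accurate, gives this step a barrier of 28.3 kcal/mol and a reaction energy of -38.6 kcal/mol on the same geometries.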